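Question: what does the drawn step do to its bonds, atom by atom, and where does its computed outcome stand within its class?

Answer: the step as drawn is `CC(=O)c1ccc([S@@:2](=O)[O:1][CH2:3][C:5]#[CH:7])cc1>>CC(=O)c1ccc([S@:2](=O)([CH:7]=[C:5]=[CH2:3])=[O:1])cc1`, and on sulfur S2 of the reactant sit O1, an unlabelled oxygen and a benzene ring that carries an acetyl group para to sulfur, while the methylene carbon C3 stands next to O1 and the alkyne carbons C5 and C7 stand beyond it.

As drawn, from left to right, this step is a [2,3] rearrangement of a propargyl sulfinate to an allenyl sulfone.

The reactant is a sulfinate ester with a propargyl chain on O1: C3 carries two hydrogens and is singly bonded to C5, and C5 is triply bonded to C7, a terminal carbon with one hydrogen. The product is a sulfone with an allenyl group on sulfur. Its S2 bears two doubly bonded oxygens, one of them O1, along with the aryl ring and C7. The allenyl group runs from C7, with one hydrogen, through C5, with none, to C3, a methylene end.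

One bond is new on the product side: C7-S2, which joins the two ends of the five-atom chain S2, O1, C3, C5, C7. One bond is gone: C3-O1. Along the same chain, O1-S2 rises to a double bond and C5-C3 rises to a double bond, while C7-C5, a triple bond in the reactant, is a double bond in the product. S2 has three neighbours in the reactant and four in the product. C3 has no oxygen on it in the product.

Reaction energies are differences between the reactant and the product, each at its lowest located minimum; the two levels differ in how the energy is computed, not in the structures: the geometries are those of B3LYP-D3(BJ)/def2-SVP; electronic energies in the gas phase are used throughout. This step's reaction energy reads -11.4 kcal/mol at M06-2X/def2-TZVP and -14.1 kcal/mol at ωB97M-V/def2-TZVP; the shift is -2.7 kcal/mol. Within the class, over 78 counted steps, the median shift is -3.1 kcal/mol and eight of ten fall between -3.6 kcal/mol and -2.5 kcal/mol; among those counted, this step lies inside that span. For a further step of this class, the reaction energy at ωB97M-V/def2-TZVP is estimated as the one at M06-2X/def2-TZVP less 3.1 kcal/mol; 0.6 kcal/mol is the margin (how far that span reaches from its median); that margin is on the change of level alone. Worked on this step, -11.4 kcal/mol less 3.1 kcal/mol makes -14.5 kcal/mol, where ωB97M-V/def2-TZVP gives -14.1 kcal/mol, 0.4 kcal/mol away, inside the margin.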